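The forecaster thought the two ends of the nitrogen chain would be unequal. The step as drawn runs `C/[N:6]=[N+:8](\C)[N-:9]C(=O)C(F)(F)F.O=[N+]([O-])[CH:1]=[CH2:3]>>C[N:6]1[N:8](C)[N:9](C(=O)C(F)(F)F)[C@H:1]([N+](=O)[O-])[CH2:3]1`. The step drawn here, read from left to right, is a 1,3-dipolar cycloaddition of an azimine to an alkene. Of the two molecules, partner A is `C/[N:6]=[N+:8](\C)[N-:9]C(=O)C(F)(F)F`, which bears N6, N8 and N9, and partner B is `[CH2:3]=[CH:1][N+](=O)[O-]`, which bears C1 and C3. N6 and N8 each carry a methyl group. N8 bears the formal positive charge, while N9 bears the formal negative charge and the trifluoroacetyl group. C1 carries the nitro group, and C3 is the methylene end. Two bonds form, N6-C3 and N9-C1, and a five-membered ring closes.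

What can be said from these structures alone, and on what grounds? The forecaster reasoned that the trifluoroacetyl group would pull the negative charge of N9 into its carbonyl and that N9 would be a poor nucleophile. The forecaster judged N6 to be the more electron-rich end of the chain, with only a methyl group on it. The nitro group was thought to draw density from C1 and to make C3 the electrophilic carbon. The forecaster concluded that N6 and C3 would interact most strongly. The N9-C1 distance was expected to be the longer of the two at the transition state. The forecaster assumed that the acyl group would stabilise the dipole and that this would push the barrier up. The forecaster reasoned that the strongly activated alkene would hold the barrier down. The forecaster argued that two sigma bonds would form at the expense of pi bonds and that the step would be strongly exothermic. An early transition state should therefore follow.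

Each of these claims needs its own test, and the tests have to come in a sensible sequence. Is there one top on the path to examine, or are there several? The path has a single stage.

How long is N6-C3 at that top? The optimised structure has N6-C3 measuring 1.94 Å at the transition state. The forecast of 2.05 Å for N6-C3 is 0.11 Å longer than the calculated value and counts as a hit. A length needs a yardstick, and the finished ring supplies one, with N6-C3 measuring 1.46 Å at the product end of the path.

And N9-C1? The same optimised geometry has N9-C1 measuring 2.32 Å at the transition state. The forecast of 2.45 Å for N9-C1 is 0.13 Å longer than the calculated value and counts as a hit. The finished ring has N9-C1 measuring 1.44 Å at the product end of the path. Set side by side, N9-C1 at the transition state, 2.32 Å, is longer than N6-C3, 1.94 Å.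

What does it cost to reach this geometry? The answer depends on what is counted and from where, so that has to be fixed first. Barriers are counted from the separated molecules; unless something else is named they are given in electronic energy, in the gas phase, at ωB97M-V/def2-TZVP//B3LYP-D3(BJ)/def2-SVP. The transition state computed for this step is the exo one. One account splits the climb into what each partner pays to change shape and what the pair has in interaction. The 11.1 kcal/mol of electronic energy to distort partner A, the 10.3 kcal/mol of electronic energy to distort partner B and the electronic interaction energy of -15.1 kcal/mol between them add up to the barrier of 6.3 kcal/mol in electronic energy above the separated molecules at B3LYP-D3(BJ)/def2-SVP in the gas phase. Is one partner paying the bulk of the bill? The electronic distortion energy of partner A at B3LYP-D3(BJ)/def2-SVP in the gas phase, 11.1 kcal/mol, and that of partner B, 10.3 kcal/mol, are about the same.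

How much of the height belongs to the method? Across the methods applied to one and the same geometry, the barrier in electronic energy above the separated molecules in the gas phase, always with the saddle point and the minima on both sides as optimised at B3LYP-D3(BJ)/def2-SVP, comes to 6.3 kcal/mol at B3LYP-D3(BJ)/def2-SVP, 15.5 kcal/mol at B3LYP/6-31G(d), 10.9 kcal/mol at M06-2X/6-311+G(d,p), 7.9 kcal/mol at M06-2X/6-31G(d) and 13.6 kcal/mol at ωB97M-V/def2-TZVP. The blind forecast of 12.0 kcal/mol for the barrier in electronic energy above the separated molecules at ωB97M-V/def2-TZVP//B3LYP-D3(BJ)/def2-SVP in the gas phase lies 1.6 kcal/mol under the calculated value and counts as a hit.

What is on the far side of the barrier? The balance of the whole step is a reaction energy of -44.2 kcal/mol in electronic energy between the separate, relaxed molecules of the two sides at ωB97M-V/def2-TZVP//B3LYP-D3(BJ)/def2-SVP in the gas phase.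

Which pair of frontier orbitals has to be looked at? The gap from the HOMO of partner B to the LUMO of partner A at B3LYP-D3(BJ)/def2-SVP, 5.9 eV, is larger than the gap from the HOMO of partner A to the LUMO of partner B at B3LYP-D3(BJ)/def2-SVP, 4.3 eV. Does charge pass between the partners on the way up? That question needs a definition of charge, and the next one needs a definition of bond order. The bond orders are of Wiberg's kind, in the IAO basis and the charges are IAO charges, at B3LYP-D3(BJ)/def2-SVP. In the calculation, partner A has given up 0.05 e of charge at the transition state, and partner B has taken up 0.05 e of charge at the transition state.

There remains the question of how far the forming bonds have come. The bond order of N6-C3 at the transition state, 0.48, is larger than that of N9-C1, 0.27. Against the product, N6-C3 has covered 48% of the way to its product bond order at the transition state, and N9-C1 has covered 27% of the way to its product bond order. The two forming bonds have made 37% of their change in bond order on average. The blind forecast that the transition state would be early holds: the saddle point is early.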